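Every bond stays in place on both sides of this step, and the squaramide ring, the fluorinated benzyl arm and the piperidine ring all come through untouched. We put the molecule on the board: `O=c1c(NCc2cc(C(F)(F)F)cc(C(F)(F)F)c2)c([NH:2][C@H:3]2[C@H:5]([N:6]3CCCCC3)[CH2:7][CH2:4][CH2:1][CH2:8]2)c1=O`. The moving part is the carbocycle C3-C8-C1-C4-C7-C5, which we trace with a finger around the drawing. No bond forms or breaks: this is a cyclohexane ring passing out of its chair. We mark N2 on C3, where the ring meets the squaramide, and N6 on C5, the piperidine nitrogen, with C3-C5 as the bond between those groups. OrbMol v2 (a neural network potential) supplied geometries and energies. The remaining ring atoms, C8, C1, C4 and C7, are methylene carbons and carry only hydrogens.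

The forecaster took the starting chair as the favourable form, because both nitrogen groups sat equatorial on the neighbouring carbons C3 and C5 in a trans arrangement. The bare ring set the baseline, since leaving a chair meant passing a half-chair-like crest with several ring bonds forced towards eclipsing, and the twist-boat then lay part of the way up that climb. In a twist-boat a trans pair on adjacent carbons could stay pseudo-equatorial, and the forecaster therefore saw neither the piperidine on N6 nor the squaramide nitrogen N2 pushed fully axial. The forecaster mistakenly held that the crest could press the two large groups towards eclipsing each other if it flattened near the C3-C5 bond (in this trans pair each would eclipse a hydrogen instead), but thought the pathway could probably put that flattening at C1, C4 or C8 and keep the penalty small. The main substituent effect was an attraction in the start structure, where the hydrogen on N2 reached N6 across the gauche arrangement and favoured the chair. The twist-boat changed the nitrogen-carbon-carbon-nitrogen torsion and weakened that contact somewhat, though relief of gauche crowding partly offset the loss, while the fluorinated benzyl side stayed a spectator. The forecaster therefore placed both numbers slightly above those of the bare ring.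

Now we turn to the calculation and write its results beside that reasoning. In the chair, N2 on C3 is equatorial and N6 on C5 is equatorial. The ring begins as a chair and ends as a twist-boat. At the top of the barrier the total pucker of the ring comes to 0.62 Å; it is 0.60 Å in the chair and 0.80 Å in the twist-boat. The potential imitates ωB97M-V in def2-TZVPD. We draw the energy axis next to the ring. The scale is gas-phase electronic energy, from the first minimum, if nothing else is said. What does the ring pay on its way out of the chair? The path climbs over a barrier of 10.6 kcal/mol in electronic energy. The path began from a single starting conformer. The forecast of 11.5 kcal/mol for the barrier in electronic energy was 0.9 kcal/mol too high. We also write down 10.9 kcal/mol as the free energy of activation at 298 K (Grimme's treatment of low modes). The board further carries a return barrier of 4.1 kcal/mol in electronic energy. Where does the path end? The end lies 6.5 kcal/mol above the start in electronic energy. For end minus start in electronic energy the guess, 6.5 kcal/mol, equals what was computed. In free energy at 298 K, the end minus the start is 6.5 kcal/mol. This is the first leg of a ring inversion; the way on to the other chair was not computed.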